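Around the reacting atoms of `CC(C)O[C:3]1=[CH:6][CH2:1][N:8]=[N:9][C@H:5]1C>>CC(C)O/[C:3]([CH:6]=[CH2:1])=[CH:5]\C.[N:8]#[N:9]`, the drawing shows a methyl group and one hydrogen on C5, two hydrogens on C1, and an isopropoxy group on C3, the ring carbon next to C5. As drawn, from left to right, this step is a retro-Diels-Alder loss of dinitrogen from a 3,6-dihydropyridazine to a diene. The reactant is a six-membered ring made of C3, C6, C1, N8, N9 and C5, with one carbon-carbon double bond and one nitrogen-nitrogen double bond. C6 carries one hydrogen and lies between C3 and C1. Each nitrogen has one carbon partner in the ring: N8 is bonded to C1, and N9 is bonded to C5. C1-N8 breaks and C5-N9 breaks. N9-N8 rises to a triple bond in the departing dinitrogen. Along the four carbons of the diene, C1-C6 rises to a double bond, C6-C3 drops to a single bond, and C3-C5 rises to a double bond. C1 becomes the methylene end of the diene, and the stereocentre at C5 disappears. The drawn product has the methyl group and the isopropoxy group on the same side of C3-C5. A solvent model enters by single points alone, on the geometries optimised in the gas phase; the barriers told here are electronic energies, all at B3LYP-D3(BJ)/def2-SVP; each barrier stands above the reactant at its lowest located minimum. From the gas phase to a conductor-like polarizable continuum model of toluene this step's barrier goes from 10.3 kcal/mol to 11.2 kcal/mol: the change of medium shifts the barrier by +0.9 kcal/mol. Across the 345 steps counted in this class, the median of the shifts is +1.0 kcal/mol, and +0.5 kcal/mol to +1.2 kcal/mol is the span of eight in ten; this step belongs to those counted and lies within that span. Should a further step of the class come up, the barrier in the conductor-like model of toluene is estimated as the one in the gas phase plus 1.0 kcal/mol, the margin being 0.5 kcal/mol, the farthest that the span runs from its median; the margin speaks of the shift alone and leaves open whether the continuum model is right. For the step at hand, 10.3 kcal/mol plus 1.0 kcal/mol gives 11.3 kcal/mol; the barrier computed in the conductor-like model of toluene is 11.2 kcal/mol, so that 0.1 kcal/mol lies between the two, inside the margin; had nothing been added, 0.9 kcal/mol would lie between the two.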